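Bonds to make and change in `O=[C:2]=[CH2:1].BrC=[C:5]=[O:3]>>O=[C:2]1[CH2:1]/[C:5](=C/Br)[O:3]1`: C1-C5 forms, C2-O3 forms, C1-C2 drops to a single bond, and C5-O3 drops to a single bond. The step drawn here, read from left to right, is a [2+2] cycloaddition of two ketenes to a 4-alkylidene beta-lactone (the diketene type).

No bond is lost outright here: each of the two old double bonds stays on as a single bond. One molecule, `[CH2:1]=[C:2]=O`, is the parent ketene: a methylene end, C1, double-bonded to the central carbon C2, which also has a double bond to an oxygen that carries no label. That oxygen stays a spectator. The other molecule, `[O:3]=[C:5]=CBr`, is bromoketene: the central carbon C5 has a double bond to O3 and a double bond to an unlabelled carbon, which bears the bromine and one hydrogen. That carbon stays a spectator too, and its double bond to C5 survives as drawn. The parent ketene reacts at its carbon-carbon double bond, and bromoketene reacts at its carbon-oxygen double bond. The pairing crosses over: the methylene carbon C1 bonds to the central carbon C5 of bromoketene, and O3 of bromoketene bonds to the central carbon C2 of the parent. The bonds to bromine and to hydrogen are all untouched.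

What is new in the product, `O=[C:2]1[CH2:1]/[C:5](=C/Br)[O:3]1`, is a ring of four atoms: C1, C2, O3 and C5. C2 now bears its oxygen as the ring carbonyl, C1 is a methylene between two ring carbons, O3 is the ring oxygen, and C5 bears the double bond to the bromine-bearing carbon outside the ring.

In this class two molecules meet at the saddle point; level, geometries and harmonic frequencies: B3LYP-D3(BJ)/def2-SVP; ideal gases, 298.15 K, 1 atm each; barriers count from the separated molecules. Added here are the changes in zero-point energy and thermal enthalpy and the entropy term, which is minus the temperature times the change in entropy. In electronic energy 15.3 kcal/mol, in free energy 29.3 kcal/mol: this reaction's correction comes to +14.0 kcal/mol. Two molecules become one unit at the saddle point, so free motion turns into vibration: the entropy term alone comes to +12.6 kcal/mol. 272 reactions counted for the class: a median correction of +14.0 kcal/mol, four in five between +13.1 kcal/mol and +14.9 kcal/mol; here it lies inside that range. Adding 14.0 kcal/mol to the electronic barrier of each of these reactions gave the one in free energy to within 0.9 kcal/mol in at least four cases in five: the margin to keep. Here: 15.3 kcal/mol plus 14.0 kcal/mol makes 29.3 kcal/mol, against 29.3 kcal/mol computed: 0.0 kcal/mol apart, inside the margin.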